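How high is the barrier when dichlorocarbene adds across ethyl propiolate, and does that figure stay the same from one calculation to the next?

Good question, and the structures come ahead of any figure, so here is the reaction as drawn: `[Cl:8][C:1][Cl:3].CCOC(=O)[C:2]#[CH:6]>>CCOC(=O)[C:2]1=[CH:6][C@@:1]1([Cl:8])[Cl:3]`. Start on the left with the carbene. Its carbon, C1, carries the two chlorines Cl3 and Cl8 and nothing else: two bonds, no hydrogen, no formal charge drawn. Now turn to the alkyne, whose triple bond joins C2 and C6. C6 is the terminal carbon and carries one hydrogen. C2 carries the ester group, whose carbonyl carbon is bonded directly to C2, and the ethyl group sits at the far end of that ester, on the oxygen. So the two alkyne carbons differ in what stands on them: a hydrogen on one, an ester group on the other.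

Next read the right-hand side, `CCOC(=O)[C:2]1=[CH:6][C:1]1([Cl:8])[Cl:3]`. C1 is now bonded to both C2 and C6, so the three carbons make a three-membered ring, a cyclopropene. C1 is the ring corner that holds both chlorines, and it has four bonds as drawn, where the left side gave it two. The ester group is still on C2 and the hydrogen is still on C6. Every atom on the left is found again on the right, so two molecules become one and nothing leaves. Both new bonds, C1-C2 and C1-C6, end at the carbene carbon. What you are asking about is the height of the one saddle point between these two sides.

Energies are electronic, at B3LYP-D3(BJ)/def2-SVP; the barrier is counted from the complex of the two partners; each number in a solvent rests on single points at the gas-phase geometries and is set against the gas phase; 0.5 kcal/mol or less counts as about the same. For this addition, the calculation gives a barrier of 2.5 kcal/mol in the gas phase. The conductor-like model raises the barrier by 0.9 kcal/mol in acetonitrile and raises it by 0.5 kcal/mol in toluene: the second counts as about the same as in the gas phase. SMD raises the barrier by 0.3 kcal/mol in acetonitrile and lowers it by 0.3 kcal/mol in toluene: both count as about the same as in the gas phase. The two continuum models part most for toluene: SMD gives a barrier 0.8 kcal/mol lower than the conductor-like model. The charges are IAO charges. The labelled atoms are the carbene carbon C1 with its chlorines Cl3 and Cl8 and the alkyne carbons C2 and C6; at them C1-C6 and C1-C2 form, and C6-C2 is drawn as a triple bond on the left and a double bond on the right. The labelled atoms bear 0.12 e less charge, whatever its sign, at the transition state than at the reactant end of the path. Take 100 steps computed alike whose labelled atoms bear over 0.10 e less charge, signs aside, at the transition state: acetonitrile in the conductor-like model lowers the barrier in 31 of them, leaves it about the same in 36 and raises it in 33; this step is among the 33 with the higher barrier; in SMD acetonitrile leaves this step's barrier about the same.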